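How far can the median of a class stand in for one of its members? Keep that question in your head while you look at one case with me, structures before numbers.

The reactant is `Cc1[nH]c(O)c(C)c1N`. You see one five-membered ring holding one nitrogen. Going round it with the labels of `C[c:2]1[c:3](N)[c:9](C)[nH][c:6]1O`: C6 bears the hydroxyl group, C2 a methyl group, C3 the amino group, C9 a second methyl group, and the ring nitrogen joins C9 back to C6. The product is `CC1=C(N)[C@@]2(C)N[C@@]12O`, labelled `C[C:2]1=[C:3](N)[C@@:9]2(C)N[C@@:6]12O`. What has happened? C6 and C9, both neighbours of the nitrogen, are now bonded to one another: C6-C9 forms. That new bond cuts the old ring into two fused rings. One holds C6, C9 and the nitrogen, three atoms. The other holds C2, C3, C9 and C6, four atoms. In the product drawing C3-C2 is a double bond, while C6-C2 and C3-C9 are single bonds. Nothing breaks; one bond forms. At the transition state the reacting atoms C6 and C9 form a ring of three atoms with the bridging nitrogen.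

How high is the climb to such a product? A convention comes before the energy: barriers are counted from the minimum at the reactant end of the path; unless something else is named they are given in electronic energy, in the gas phase, at ωB97M-V/def2-TZVP//B3LYP-D3(BJ)/def2-SVP. For this ring closure the calculation finds a barrier of 82.6 kcal/mol in electronic energy above the minimum at the reactant end of the path at ωB97M-V/def2-TZVP//B3LYP-D3(BJ)/def2-SVP in the gas phase. And where does the path end? The product side shows a reaction energy of 61.2 kcal/mol in electronic energy between the minima at the two ends of the path at ωB97M-V/def2-TZVP//B3LYP-D3(BJ)/def2-SVP in the gas phase.

Now step back from the case. By what do its relatives count as one class, and over which reactions are the numbers counted?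

The members of the class share this much: C6-C9 forms, and C6-C2 and C3-C2 and C3-C9 change their bond order, from one reactant molecule, in the RGD1 data set, computed anew at B3LYP-D3(BJ)/def2-SVP. Nothing else is shared by rule. The numbers of the class are counted over the 37 reactions of this class from the RGD1 data set that we have computed anew, each with a path of our own that joins its two ends.

What does that collection offer you as an anchor? It offers a median barrier of the class of 84.2 kcal/mol in electronic energy above the minimum at the reactant end of the path. Toward the upper end of the spread you find a 90th-percentile barrier of the class of 96.4 kcal/mol. The reaction energies come with a median reaction energy of the class of 66.3 kcal/mol in electronic energy.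

So what does the card say about our pyrrole when our pyrrole itself is taken out of the count? Here is the result: the class card's estimate of 84.4 kcal/mol for the barrier in electronic energy above the minimum at the reactant end of the path at ωB97M-V/def2-TZVP//B3LYP-D3(BJ)/def2-SVP in the gas phase, made without this reaction, came out 1.8 kcal/mol too high. How well does the same procedure do across the collection? The count yields a mean absolute error of 6.6 kcal/mol for the card's own estimate of the barrier in electronic energy (the median of the other members), each member left out in turn.

The lengths remain. How long is the forming bond at the saddle points of the class? You get a median C6-C9 length of 1.88 Å at the transition states of the class, framed by a 10th-percentile C6-C9 length of 1.85 Å and a 90th-percentile C6-C9 length of 1.94 Å. And in our own case? The optimised saddle point has C6-C9 measuring 1.93 Å at the transition state, and the class card's estimate of 1.88 Å for C6-C9 at the transition state, made without this reaction, came out 0.05 Å too short.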